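`C[N:1]=[CH2:4].C/N=[CH:3]/[CH:7]=O`

Notes to self on the imine plus iminoaldehyde insertion. The reacting atoms N1, C4, C3 and C7 form a ring of four atoms at the transition state. N1 and C4 come from the small imine `C[N:1]=[CH2:4]`, where they are joined by the double bond and N1 carries a methyl group. C3 and C7 come from `C/N=[CH:3]/[CH:7]=O`, where C3 is the imine carbon and C7 is the aldehyde carbon, joined to each other by a single bond.

Reading the product `C/N=[CH:3]/[CH2:4][N:1](C)[CH:7]=O` against these two: C4 is now a methylene group sitting between C3 and N1, and N1 carries the formyl carbon C7. In bond terms, C4-C3 forms, N1-C7 forms, and C7-C3 breaks. C4-N1 drops to a single bond. The net effect as drawn is that the N1 and C4 unit is slotted into what used to be the link from C3 to C7, and the aldehyde ends up as a formamide.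

Questions I want answered when I come back to this. Is there an intermediate somewhere on the way, or is it a single pass? Where on the path does the transition state sit? Of the two new bonds, which has come further at the top? How high is the barrier?

Conventions, so I do not mix things up: by bond order is meant the Wiberg bond order in the IAO basis. Also, what follows is electronic energy at B3LYP-D3(BJ)/def2-SVP in the gas phase wherever nothing else is named, with each barrier counted from the complex of the two partners.

On the shape of the path, the path runs in one stage.

Now walk along it from the reactant end. The thing to look at near the start of the stretch is how the two contacts across the ring stand, nitrogen to formyl carbon on one side and carbon to carbon on the other, with the old C7-C3 link beside them. In the calculation, 3% into the stretch of the path in which the bonds change, the electronic energy at B3LYP-D3(BJ)/def2-SVP in the gas phase stands at 24.3 kcal/mol above the complex of the two partners; C4-C3 is 2.58 Å long (bond order 0.02), N1-C7 is 2.10 Å long (0.17), C7-C3 is 1.53 Å long (0.96).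

Next is the top itself. For its position, the transition state lies at 45% of the stretch of the path in which the bonds change. By a second yardstick, judged by how far the bond changes have come, the transition state is central. For the question about the two new bonds, at the transition state, N1-C7 is further along than C4-C3.

Each of the three bonds also has its own midpoint of change along the stretch, which I want on one line for reference: N1-C7 is half changed at 41% of the stretch of the path in which the bonds change; C7-C3 is half changed at 48% of that stretch; C4-C3 is half changed at 51% of that stretch.

Past the top, look at the same three distances again on the product side, and in particular at what is left between C7 and C3. The computed path shows that 75% into the stretch of the path in which the bonds change, the electronic energy at B3LYP-D3(BJ)/def2-SVP in the gas phase stands at 22.8 kcal/mol above the complex of the two partners; C4-C3 is 1.69 Å long (bond order 0.89), N1-C7 is 1.45 Å long (0.96), C7-C3 is 2.19 Å long (0.09).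

Finally the height. The path's own geometry level yields a barrier in electronic energy above the complex of the two partners at B3LYP-D3(BJ)/def2-SVP in the gas phase that comes to 61.7 kcal/mol. The single-point check on the same geometries yields a barrier in electronic energy above the complex of the two partners at ωB97M-V/def2-TZVP//B3LYP-D3(BJ)/def2-SVP in the gas phase that comes to 63.9 kcal/mol.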